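`C[Si](C)(C)[C:5](=[CH2:4])[CH-:8][N+:1](C)=[CH2:3]>>C[Si](C)(C)[C:5]1=[CH:8][N:1](C)[CH2:3][CH2:4]1`

`C[N+:1]([CH-:8][C:5](C1CCC1)=[CH2:4])=[CH2:3]>>C[N:1]1[CH:8]=[C:5](C2CCC2)[CH2:4][CH2:3]1`

Read from left to right, both reactions drawn here are of one class: each is a 1,5-electrocyclisation of a C-vinyl azomethine ylide.

One group separates the two structures: the trimethylsilyl member has a trimethylsilyl group on C5, a silicon atom with three methyl groups, and the cyclobutyl member has a cyclobutyl group there, a four-carbon ring joined through one of its carbons. Everything else in the two reactants is the same. Each is an open-chain ylide. N1 carries the positive charge, a methyl group and a double bond to the methylene carbon C3. N1 is also bonded to C8, which has one hydrogen and the negative charge. C8 is bonded to C5, and C5 has a double bond to the methylene carbon C4. In both reactions the two chain ends meet: C3-C4 forms as the one new bond. Within the chain, N1-C3 drops to a single bond, C5-C4 drops to a single bond, and C8-C5 rises to a double bond. The changed group stands on C5, an atom that swaps its double-bond partner, right next to C4, one end of the new bond. Each product is a neutral five-membered ring of N1, C3, C4, C5 and C8, with the methyl group on N1, the changed group on C5 and the ring double bond between C5 and C8.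

Every barrier below is an electronic energy in the gas phase; either member's barrier starts from the reactant at its lowest located minimum; one set of geometries, from B3LYP-D3(BJ)/def2-SVP, serves both levels; gaps of 1.0 kcal/mol or less are left uncalled.

The trimethylsilyl member's barrier stands at 8.2 kcal/mol and the cyclobutyl member's at 10.3 kcal/mol at B3LYP-D3(BJ)/def2-SVP: the trimethylsilyl member has the lower barrier, by 2.1 kcal/mol.

The trimethylsilyl member comes to a barrier of 7.5 kcal/mol at ωB97M-V/def2-TZVP, the cyclobutyl member to one of 10.2 kcal/mol; the gap is 2.7 kcal/mol, and the lower barrier is the trimethylsilyl member's.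

With the change of level the trimethylsilyl member's barrier moves by -0.7 kcal/mol and the cyclobutyl member's by -0.1 kcal/mol; taken as the cyclobutyl member's barrier less the trimethylsilyl member's, the gap is +2.1 kcal/mol at B3LYP-D3(BJ)/def2-SVP and +2.7 kcal/mol at ωB97M-V/def2-TZVP, a move of 0.6 kcal/mol.

With 123 pairs of 79 reactions of this class counted, by size, the median move is 0.8 kcal/mol for a barrier and 0.3 kcal/mol for a gap, and eight gaps of ten move by 1.1 kcal/mol or less; 61 of the pairs have a gap that is called at B3LYP-D3(BJ)/def2-SVP: at ωB97M-V/def2-TZVP the order is kept in 50 of these, turned round in none and too close to call in 11; this pair is among those counted.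

For a further pair of this class, the gap at B3LYP-D3(BJ)/def2-SVP carries over to ωB97M-V/def2-TZVP as it is, within 1.1 kcal/mol in eight cases of ten; the barriers themselves move at least twice as far: 0.8 kcal/mol in the median against 0.3 kcal/mol; these numbers leave aside how near either level comes to the truth.

Worked on this pair: a move of 0.6 kcal/mol, within the allowance of 1.1 kcal/mol; and the order stands: the lower barrier is the trimethylsilyl member's at B3LYP-D3(BJ)/def2-SVP and at ωB97M-V/def2-TZVP.

How often such an estimate holds was counted on some computed cases of the class; for further cases it may hold less often.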